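`[CH2:7]=[N+:5]=[N-:8].CC[C:4](C(=O)OC)=[CH2:3]>>CC[C@:4]1(C(=O)OC)[N:8]=[N:5][CH2:7][CH2:3]1`

`[CH2:7]=[N+:5]=[N-:8].COC(=O)[C:4](SC)=[CH2:3]>>COC(=O)[C@:4]1(SC)[N:8]=[N:5][CH2:7][CH2:3]1`

The two reactions drawn here belong to one class: read from left to right, each is a 1,3-dipolar cycloaddition of a diazo compound to an alkene.

In both the ethyl member and the methylthio member, the diazo compound is diazomethane. Its carbon is C7, its central nitrogen N5 and its terminal nitrogen N8, in the chain C7, N5, N8, with a formal positive charge on N5 and a formal negative charge on N8. The alkene in each member has a terminal methylene carbon, C3, doubly bonded to C4, and C4 carries a methyl ester group. Two bonds form, C7-C3 and N8-C4, and no bond is drawn as breaking. C7-N5 drops to a single bond, and C3-C4 drops to a single bond. The new ring has five atoms, C3, C4, N8, N5 and C7, and N5 and N8 are joined in it by a double bond. The one group that is changed stands on C4, an atom of the new N8-C4 bond: the ethyl member has an ethyl group there, bonded through carbon, and the methylthio member has a methylthio group, bonded through sulfur. Each product is a pyrazoline, in which C4 is bonded to N8, C3, the methyl ester group and the changed group.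

At 1.0 kcal/mol or less a gap counts as too close to call; every barrier below is an electronic energy at B3LYP-D3(BJ)/def2-SVP; the two barriers have the same kind of zero: the separated molecules; no structure is optimised anew in the solvent model: the geometries are the gas-phase ones. In the gas phase the calculation gives 6.7 kcal/mol for the ethyl member and 4.4 kcal/mol for the methylthio member; the methylthio member's is the lower by 2.3 kcal/mol. The ethyl member comes to a barrier of 6.0 kcal/mol in a conductor-like polarizable continuum model of acetonitrile, the methylthio member to one of 3.3 kcal/mol; between the two lies a gap of 2.7 kcal/mol, the methylthio member being the lower. The change from the gas phase to the conductor-like model of acetonitrile moves the ethyl member's barrier by -0.7 kcal/mol and the methylthio member's by -1.1 kcal/mol; the gap, the methylthio member's barrier less the ethyl member's, goes from -2.3 kcal/mol to -2.7 kcal/mol: a move of 0.4 kcal/mol. Across 122 counted pairs of 141 reactions in this class, the sizes of the moves have these medians: 0.8 kcal/mol for a barrier, 0.5 kcal/mol for a gap; for eight of ten gaps the move is 1.1 kcal/mol or less; 101 of the pairs have a gap that is called in the gas phase: in the conductor-like model of acetonitrile the order is kept in 96 of these, turned round in none and too close to call in 5; the count takes in this pair too. With a further pair of the class in view, the gap in the conductor-like model of acetonitrile is usually found within 1.1 kcal/mol of the gap in the gas phase; a single barrier moves further, though by less than twice as much: 0.8 kcal/mol in the median against 0.5 kcal/mol; none of these numbers says how accurate the continuum model is. This pair's gap moves by 0.4 kcal/mol, within the allowance of 1.1 kcal/mol; and the order stands: the lower barrier is the methylthio member's in the gas phase and in the conductor-like model of acetonitrile.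

How often such an estimate holds was counted on some computed cases of the class; for further cases it may hold less often.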